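The reactant `C[C@H:2](O)[N+:1]([O-:9])=[CH2:5]` can be read atom by atom. N1 carries a formal positive charge and three neighbours: the oxygen O9 with its formal negative charge, the methylene carbon C5 through a drawn double bond, and the carbon C2. C2 bears a methyl group, a hydroxyl group and one hydrogen. O9 and C5 are both bonded to N1 and to nothing else in the heavy-atom skeleton, so C2 has two atoms to which it can be handed over from N1.

That is the fork. In channel 2, written `C[C@H:2](O)[N+:1]([O-:9])=[CH2:5]>>C[CH:2](O)[CH2:5][N:1]=[O:9]`, C2-N1 breaks, C2-C5 forms and C5-N1 drops from a double to a single bond, and the product `CC(O)CN=O` is drawn with a nitrogen-oxygen double bond at the tip of the chain. In channel 1, written `C[C@H:2](O)[N+:1]([O-:9])=[CH2:5]>>C[CH:2](O)[O:9][N:1]=[CH2:5]`, C2-N1 breaks as well, but C2-O9 forms, and the product `[CH2:5]=[N:1][O:9][CH:2](C)O` places O9 between C2 and N1. In each channel the reacting atoms form a ring of three atoms at the transition state.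

From the structures alone a forecaster weighed the two shifts. The forecaster reasoned that the hydroxyl group on the migrating carbon would let it tolerate positive charge while it sat between its two partners. It reasoned that such a carbon should go to the atom richest in electrons, and that this atom would be the negatively charged oxygen. The forecaster argued that the nitrogen-oxygen bond would be cheap to sacrifice in part. Migration to the methylene carbon was expected to require rehybridising a strong double bond, with poor overlap for the migrating carbon. The forecaster thought that the nitroso product would be the less stabilised of the two products, and that the barriers should go with the products. The forecaster expected that channel 1 would have the clearly lower barrier.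

For the energies, the level is B3LYP-D3/TZVP in the gas phase and the energies are given in electronic energy, unless something else is named; a barrier is counted from the reactant as the data set optimised it on its own. The energies are the RGD1 data set's own, at B3LYP-D3/TZVP; the set assigned each saddle point to its reaction with a trained classifier and reports no path followed from any of them at a DFT level; bond orders and charges are ours, at B3LYP-D3(BJ)/def2-SVP on the data set's geometries. On which barrier lies where: the blind forecast that channel 1 would have the lower barrier does not hold: the barrier in electronic energy at B3LYP-D3/TZVP in the gas phase (above the reactant as the data set optimised it on its own) on channel 1, 57.5 kcal/mol, is higher than that on channel 2, 51.4 kcal/mol. As to the size of the separation, the blind forecast of 10.0 kcal/mol for the gap by which channel 1 would lie below the other, both barriers taken in electronic energy at B3LYP-D3/TZVP in the gas phase (above the reactant as the data set optimised it on its own), came out 16.1 kcal/mol too large.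

The verdict of the calculation is plain: channel 2 has the lower barrier of the two channels told here, and the barrier in electronic energy at B3LYP-D3/TZVP in the gas phase (above the reactant as the data set optimised it on its own) of channel 2 lies 6.1 kcal/mol below that of channel 1. The two product sides stand differently: the reaction energy in electronic energy at B3LYP-D3/TZVP in the gas phase (between the molecules of the two sides, each as the data set optimised it on its own) on channel 1, -6.3 kcal/mol, is lower than that on channel 2, 10.1 kcal/mol.

What sets the two saddle points apart is asked one bond at a time, and for this the charges are IAO charges and the bond orders are of Wiberg's kind, in the IAO basis, at B3LYP-D3(BJ)/def2-SVP on the data set's geometries. The bond common to both channels is C2-N1: the share of its change in bond order that C2-N1 has made at the transition state of channel 1, 74%, and that at the transition state of channel 2, 73%, are about the same. The new bond is the place where the channels differ in kind. In channel 2, C2-C5 stands at 30% of its change in bond order at the transition state of channel 2, and at the transition state of channel 2, C2-N1 is further along than C2-C5. In channel 1, C2-O9 stands at 15% of its change in bond order at the transition state of channel 1, and at the transition state of channel 1, C2-O9 is less advanced than C2-N1. On the position of the saddle points, the transition state is central in both channels.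

The charges on the three ring atoms complete the comparison. Channel 2 shows 0.19 e on C2 at the transition state of channel 2, 0.02 e on N1 and -0.21 e on C5. Channel 1 shows 0.31 e on C2 at the transition state of channel 1, -0.06 e on N1 and -0.56 e on O9.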